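Reading the drawing, I start with what hangs on each reacting atom in `C[C:5](C)=[CH:1][CH2:6][O:8][S@:9](=O)c1ccco1>>C[C:5](C)([CH:1]=[CH2:6])[S@@:9](=O)(c1ccco1)=[O:8]`. C5 carries two methyl groups and is joined by a double bond to C1, which bears one hydrogen. C1 is joined to C6, a methylene end, and C6 holds O8. O8 sits on S9, and S9 also carries a second oxygen and a furan ring. On the right-hand side, S9 sits on C5, the two methyl groups stay on C5, and C6 is the end of a new double bond. So C5-S9 forms and C6-O8 breaks. C1-C6 rises to a double bond, C5-C1 drops to a single bond, and O8-S9 rises to a double bond.

The step drawn here, read from left to right, is a [2,3] rearrangement of an allyl sulfinate to an allyl sulfone.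

The saddle point between the two sides and the minima on both sides were optimised at B3LYP-D3(BJ)/def2-SVP. At that saddle point the reacting atoms C5, C1, C6, O8 and S9 form a ring of five atoms. Every other level below is a single point on those same geometries.

I want two things from the calculation. How high is the barrier to that saddle point, and what is the reaction energy? And how far do those numbers differ from one level to the next?

The setting, unless another is named: electronic energy, B3LYP-D3(BJ)/def2-SVP, the gas phase; a barrier is measured from the reactant at its lowest located minimum. For the climb to the saddle point, the calculation arrives at a barrier of 35.4 kcal/mol in electronic energy above the reactant at its lowest located minimum at B3LYP-D3(BJ)/def2-SVP in the gas phase. For the whole step it has a reaction energy of 5.7 kcal/mol in electronic energy between the reactant and the product, each at its lowest located minimum at B3LYP-D3(BJ)/def2-SVP in the gas phase.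

Now I keep the functional of the geometry and change the basis set. What does that single point say? It carries a barrier of 34.6 kcal/mol in electronic energy above the reactant at its lowest located minimum at B3LYP-D3(BJ)/6-31G(d)//B3LYP-D3(BJ)/def2-SVP in the gas phase. For the whole step it carries a reaction energy of 3.5 kcal/mol in electronic energy between the reactant and the product, each at its lowest located minimum at B3LYP-D3(BJ)/6-31G(d)//B3LYP-D3(BJ)/def2-SVP in the gas phase. From B3LYP-D3(BJ)/def2-SVP to B3LYP-D3(BJ)/6-31G(d)//B3LYP-D3(BJ)/def2-SVP the barrier, counted from the reactant at its lowest located minimum, moves by 0.8 kcal/mol, which counts as about the same; both barriers are in electronic energy in the gas phase.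

Next I return to the basis set of the geometry and change the functional. How far does the barrier differ there? This single point has a barrier of 42.3 kcal/mol in electronic energy above the reactant at its lowest located minimum at ωB97X-D/def2-SVP//B3LYP-D3(BJ)/def2-SVP in the gas phase. For the whole step it has a reaction energy of 4.3 kcal/mol in electronic energy between the reactant and the product, each at its lowest located minimum at ωB97X-D/def2-SVP//B3LYP-D3(BJ)/def2-SVP in the gas phase. From B3LYP-D3(BJ)/def2-SVP to ωB97X-D/def2-SVP//B3LYP-D3(BJ)/def2-SVP the barrier, counted from the reactant at its lowest located minimum, rises by 6.9 kcal/mol; both barriers are in electronic energy in the gas phase. Outside that comparison, ωB97M-V/def2-TZVP, which benchmarks usually find more accurate, gives this step a barrier of 36.4 kcal/mol and a reaction energy of -7.6 kcal/mol on the same geometries. In electronic energy the step is therefore downhill, not uphill.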